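For the step `COC(=O)C[C:5](=[CH2:2])[CH2:7][O:6][S@@:9](C)=O>>COC(=O)C[C:5]([CH2:2][S@:9](C)(=O)=[O:6])=[CH2:7]`, which bonds must be made and broken, and how high is its barrier? The bond C2-S9 must be made and the bond C7-O6 must be broken. The step drawn here, read from left to right, is a [2,3] rearrangement of an allyl sulfinate to an allyl sulfone. In the reactant, the methylene end C2 is doubly bonded to C5. C5 also bears C7 and a methylene group that leads to the methyl ester group. C7 is a methylene group bonded to O6, and O6 links it to S9, which bears a methyl group and a further oxygen through a double bond. At the saddle point, the reacting atoms C2, C5, C7, O6 and S9 form a ring of five atoms. C2-C5 drops to a single bond, C5-C7 rises to a double bond, and O6-S9 rises to a double bond. In the product, S9 bears C2, the methyl group and two doubly bonded oxygens, O6 among them, and C7 is the methylene end of the new alkene. Gas phase, electronic energies, barriers from the reactant at its lowest located minimum; the geometries come from B3LYP-D3(BJ)/def2-SVP. The barrier of this step: 39.9 kcal/mol at B3LYP/def2-SVP; 38.0 kcal/mol at B3LYP-D3(BJ)/def2-SVP; the move, -1.9 kcal/mol. For that change the class's median is -1.1 kcal/mol over 38 steps computed alike; eight of ten lie between -2.2 kcal/mol and -0.3 kcal/mol; this step lies inside that span. Take the barrier at B3LYP/def2-SVP of a next step computed alike and add the median of its class; the barrier at B3LYP-D3(BJ)/def2-SVP should lie within 1.1 kcal/mol of that: eight of ten or more of the counted steps lay inside. Left as it stands, this step's 39.9 kcal/mol at B3LYP/def2-SVP lies 1.9 kcal/mol from its barrier at B3LYP-D3(BJ)/def2-SVP; the class's median added gives a sum of 38.8 kcal/mol, 0.8 kcal/mol away: within the allowance. This step is not among the 38 steps counted.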